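`CC(C)(C)[N:1]=[N+:2]=[N-:8].C[C:5]#[C:3]Br`

How far along its path does the saddle point of this step lie, and where does that place the step among the others of its class?

A tert-butyl group sits on N1 of the azide `CC(C)(C)[N:1]=[N+:2]=[N-:8]`, while N2 and N8 carry no substituent. In the alkyne `C[C:5]#[C:3]Br`, a methyl group sits on C5 and a bromine atom on C3. The product as drawn is `CC(C)(C)[n:1]1[n:2][n:8][c:3](Br)[c:5]1C`. The step drawn here, read from left to right, is a 1,3-dipolar cycloaddition of an azide to an alkyne.

The azide offers N1, N2 and N8 in a row, with N1-N2 and N2-N8 drawn as double bonds, a formal positive charge on N2 and a formal negative charge on N8. The alkyne offers C5 and C3, joined by the triple bond C5-C3. None of these five atoms bears a hydrogen. N1 and N8 are the two ends of the azide chain, and C5 and C3 are the two ends of the alkyne unit, so each end of one partner meets one end of the other. Two bonds form: N1-C5 joins the nitrogen that holds the tert-butyl group to the carbon that holds the methyl group, and N8-C3 joins the unsubstituted end nitrogen to the carbon that holds the bromine atom. No bond breaks. N1-N2, N2-N8 and C5-C3 all stay in the product, where they are bonds of a ring and each has a reduced order. That ring has five atoms, N1, N2, N8, C3 and C5: three nitrogens in a row and two carbons. The drawn product carries no formal charge. The tert-butyl group stays on N1, the methyl group on C5 and the bromine atom on C3, so the tert-butyl and methyl groups stand on neighbouring ring atoms, and the bromine atom stands on the carbon next to N8. At the saddle point, the reacting atoms N1, N2, N8, C3 and C5 form a ring of five atoms.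

At B3LYP-D3(BJ)/def2-SVP in the gas phase: electronic energies, counted from the complex of the two partners; a bond's progress is the share made of its change in Wiberg bond order between the path's two ends. The step has a barrier of 23.3 kcal/mol and a reaction energy of -67.9 kcal/mol. The saddle point in numbers: N1-C5 2.29 Å (bond order 0.25) and N8-C3 2.12 Å (bond order 0.31). On the mean the two forming bonds have come 22% of their way at the saddle point; the 145 steps of its class computed alike show a median of 22%, eight of ten between 21% and 24%: this step lies at that median. These steps split at their median reaction energy, -66.6 kcal/mol: the more downhill half has its saddle points at a median of 21%, the other half at 22%: within a point of each other: in this class the two halves do not part; this step is of the more downhill half. Its class beside two others computed alike, in the order of their median reaction energies; each gives that median and the median of how far the bonds have come at the saddle points: this step's own class, 145 steps: -66.6 kcal/mol, 22%; 657 steps of the kind a 1,3-dipolar cycloaddition of a diazo compound to an alkene: -23.3 kcal/mol, 34%; 143 steps of the kind a [2+2] cycloreversion of a beta-lactone to a ketene and a carbonyl compound: +25.4 kcal/mol, 62%. In this step's class the bonds have come within 2 points of the class's median in eight of ten or more of the steps: so much to allow for on a next step of the class. At the more reliable ωB97M-V/def2-TZVP the median reaction energy for the 1,3-dipolar cycloaddition of a diazo compound to an alkene would be about -31 kcal/mol in place of -23.3 kcal/mol.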